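Note to self, reading the drawing first: `[N-:3]=[N+:2]=[O:5].CCO[C:6](C)=[CH2:8]>>CCO[C@:6]1(C)[O:5][N:2]=[N:3][CH2:8]1`. In the alkene `CCO[C:6](C)=[CH2:8]`, C6 carries an ethoxy group and a methyl group, and C8 is a methylene end. Nitrous oxide, `[N-:3]=[N+:2]=[O:5]`, is a chain of three atoms: terminal N3 with the formal minus charge, central N2 with the formal plus charge, and terminal O5. As drawn, from left to right, this step is a 1,3-dipolar cycloaddition of nitrous oxide to an alkene. The product is `CCO[C@:6]1(C)[O:5][N:2]=[N:3][CH2:8]1`, a single molecule with no formal charges and a five-membered ring of one oxygen, two nitrogens and two carbons. Two bonds are new on this side: O5-C6 forms and N3-C8 forms. As drawn, O5-N2 drops to a single bond and C6-C8 drops to a single bond; no bond is gone outright. C6 has four different neighbours in the product: O5, C8, the ethoxy oxygen and the methyl carbon. C8 is a ring methylene bonded to N3.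

By reaction energy is meant the difference between the separate, relaxed molecules of the two sides; the geometries come from B3LYP-D3(BJ)/def2-SVP and stay the same at both levels; all energies are electronic energies in the gas phase. For this step the calculation gives a reaction energy of -8.7 kcal/mol at B3LYP-D3(BJ)/def2-SVP and of -4.7 kcal/mol at B3LYP-D3(BJ)/def2-TZVP; the shift is +4.0 kcal/mol. Over 284 counted steps of this class, the same change of level shifts the reaction energy by +4.0 kcal/mol in the median, by +3.4 kcal/mol to +4.7 kcal/mol in eight of ten; among those counted, this step lies inside that span. As to a further step of the class, the class's rule gives that step's reaction energy at B3LYP-D3(BJ)/def2-TZVP as the one at B3LYP-D3(BJ)/def2-SVP plus 4.0 kcal/mol, allowing 0.7 kcal/mol, as far as that span reaches from the median; the margin is on the shift between the two levels alone, not on how accurate either level is. On this step -8.7 kcal/mol plus 4.0 kcal/mol gives -4.7 kcal/mol, which is the value computed at B3LYP-D3(BJ)/def2-TZVP to the tenth; the rule aside, 4.0 kcal/mol separates the value at B3LYP-D3(BJ)/def2-SVP from the value at B3LYP-D3(BJ)/def2-TZVP. B3LYP-D3(BJ)/def2-TZVP puts this step's reaction energy too high: on the same geometries ωB97M-V/def2-TZVP gives -13.8 kcal/mol.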